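Start with the bonds in `Fc1c(F)c(F)c(-c2cc[c:7]([N:5]=[N+:9]=[N-:8])[n:2]c2)c(F)c1F>>Fc1c(F)c(F)c(-c2cc[c:7]3[n:5][n:9][n:8][n:2]3c2)c(F)c1F`. N2-N8 forms: the ring nitrogen N2 reaches the far end of the azide group, N8. C7-N5 gains double-bond character. N5-N9 and N9-N8 go down in bond order, and no bond breaks in this step. In the product, a new five-membered ring of one carbon and four nitrogens is fused to the pyridine ring. And the ring with five fluorine atoms? It stands unchanged on both sides.

The step drawn here, read from left to right, is an azide-tetrazole ring closure.

So what is open? How high is the saddle point between these two structures? What happens to that figure when you change the kind of energy? From where do you count it? And where does the step lead?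

Let's take these in turn. What follows is electronic energy at ωB97M-V/def2-TZVP on geometries from B3LYP-D3(BJ)/def2-SVP in the gas phase wherever nothing else is named, with each barrier counted from the reactant at its lowest located minimum. For the saddle point of this ring closure, the calculation gives a 20.5 kcal/mol barrier in electronic energy above the reactant at its lowest located minimum at ωB97M-V/def2-TZVP//B3LYP-D3(BJ)/def2-SVP in the gas phase.

Now walk through the kinds of energy, beginning with the zero-point energy. You then have a 19.9 kcal/mol barrier in electronic energy with zero-point energy above the reactant at its lowest located minimum at ωB97M-V/def2-TZVP//B3LYP-D3(BJ)/def2-SVP in the gas phase. Going from electronic energy to electronic energy with zero-point energy at B3LYP-D3(BJ)/def2-SVP in the gas phase moves the barrier, counted from the reactant at its lowest located minimum, by 0.5 kcal/mol, which counts as about the same.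

What about enthalpy? The saddle point stands at a 19.3 kcal/mol barrier in enthalpy above the reactant at its lowest located minimum at ωB97M-V/def2-TZVP//B3LYP-D3(BJ)/def2-SVP in the gas phase. Going from electronic energy to enthalpy at B3LYP-D3(BJ)/def2-SVP in the gas phase lowers the barrier, counted from the reactant at its lowest located minimum, by 1.2 kcal/mol.

Next comes free energy, and here you find a 20.8 kcal/mol barrier in free energy (harmonic, 1 atm) above the reactant at its lowest located minimum at ωB97M-V/def2-TZVP//B3LYP-D3(BJ)/def2-SVP in the gas phase. Going from electronic energy to free energy (harmonic, 1 atm) at B3LYP-D3(BJ)/def2-SVP in the gas phase moves the barrier, counted from the reactant at its lowest located minimum, by 0.3 kcal/mol, which counts as about the same.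

What are low modes after Grimme? Each vibration receives an entropy between that of a harmonic oscillator and that of a free rotor, lying toward the rotor as the vibration gets softer, while zero-point energy and enthalpy stay harmonic. Treated this way, the saddle point has a 20.6 kcal/mol barrier in free energy (low modes after Grimme, 1 atm) above the reactant at its lowest located minimum at ωB97M-V/def2-TZVP//B3LYP-D3(BJ)/def2-SVP in the gas phase. Going from electronic energy to free energy (low modes after Grimme, 1 atm) at B3LYP-D3(BJ)/def2-SVP in the gas phase moves the barrier, counted from the reactant at its lowest located minimum, by 0.1 kcal/mol, which counts as about the same.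

The standard state is the last item on your list. Change it and you read a 20.8 kcal/mol barrier in free energy (harmonic, 1 M) above the reactant at its lowest located minimum at ωB97M-V/def2-TZVP//B3LYP-D3(BJ)/def2-SVP in the gas phase. With the Grimme treatment, the entry is a 20.6 kcal/mol barrier in free energy (low modes after Grimme, 1 M) above the reactant at its lowest located minimum at ωB97M-V/def2-TZVP//B3LYP-D3(BJ)/def2-SVP in the gas phase.

From where is all this counted? The reactant here is one molecule, with one partner to consider and one azide group folding onto its own ring nitrogen. The minimum at the reactant end of the path is a starting point of its own. Count from there and you have a 20.5 kcal/mol barrier in electronic energy above the minimum at the reactant end of the path at ωB97M-V/def2-TZVP//B3LYP-D3(BJ)/def2-SVP in the gas phase.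

Where does the step lead?

The closure has a -3.0 kcal/mol reaction energy in electronic energy between the minima at the two ends of the path at ωB97M-V/def2-TZVP//B3LYP-D3(BJ)/def2-SVP in the gas phase.

The path also has a 2.8 kcal/mol reaction energy in electronic energy between the minima at the two ends of the path at B3LYP-D3(BJ)/def2-SVP in the gas phase.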